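`C[Si:7](C)(C)[C:3](c1ccoc1)=[O:9]`

Three methyl groups sit on the silicon atom Si7 in `C[Si:7](C)(C)[C:3](c1ccoc1)=[O:9]>>C[Si:7](C)(C)[O:9][C:3]c1ccoc1`, and the fourth neighbour of Si7 is the carbonyl carbon C3. Besides Si7, C3 carries the oxygen O9, to which it is joined by a double bond, and a furan ring. That ring has five atoms, four carbons and one oxygen, and it is attached through a carbon that has no bond to the ring oxygen. The reactant is a neutral, ketone-like molecule in which silicon takes the place of one of the two carbon groups of a ketone. O9 is a terminal oxygen with no other neighbour, and it stands two bonds from Si7 through C3. In the step drawn, the trimethylsilyl group moves between two neighbouring atoms: the Si7-C3 bond breaks, the new Si7-O9 bond forms, and C3-O9 drops to a single bond. The product is a neutral carbene. O9 now bears silicon and C3, and C3 bears two groups, O9 and the furan ring, with no hydrogen and no third substituent.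

This reaction's class has a card (the numbers of one class's reactions, counted together), which rests on 48 reactions of our own computing; each is, as drawn, a 1,2-shift of silicon from carbon to oxygen in an acylsilane; without exception they start from an acylsilane with three hydrogens or three methyl groups on silicon, or an acetylsilane with two hydrogens and a carbon group on silicon. A barrier counts from the minimum at the reactant end of the path; all energies are electronic, at ωB97M-V/def2-TZVP//B3LYP-D3(BJ)/def2-SVP in the gas phase. The barriers on the card centre on a median of 29.3 kcal/mol and, for eight of ten, stay between 27.7 kcal/mol and 30.5 kcal/mol. As an estimate for a member left out, the median of the others has a mean absolute error of 0.9 kcal/mol; for 85% of the members it lies within two kcal/mol. Left out in its turn, this reaction is given 29.3 kcal/mol. This reaction's own calculation finds a barrier of 28.7 kcal/mol. Held against the range that eight in ten of the card's barriers fill, this barrier lies inside it. The estimate missed by 0.6 kcal/mol, too high; that is smaller than the card's mean error of 0.9 kcal/mol. At the saddle point, for Si7-O9 eight of ten of the card's reactions have 1.81 Å to 1.89 Å, the card estimates 1.84 Å, and the calculation gives 1.88 Å; for Si7-C3 eight of ten of the card's reactions have 2.04 Å to 2.09 Å, the card estimates 2.06 Å, and the calculation gives 2.03 Å.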